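Look at the reactant with me, `C=[C:8](C=O)/[C:9](C)=[N:2]/O`, and read what sits around the reacting atoms. C9 carries a methyl group and is doubly bonded to N2, and N2 carries a hydroxyl group. C8 is the neighbour of C9. What hangs on C8? A terminal methylene group, through a double bond, and an aldehyde group. Now look at the product, `C=[C:8](C=O)/[N+:2](O)=[C-:9]/C`. C8 keeps its methylene and aldehyde groups, yet it is now attached to N2. So you can write down the bond changes from the drawings alone: C8-N2 forms, and C9-C8 breaks. The whole carbon group on C8 moves from one end of the carbon-nitrogen double bond to the other. As drawn, N2 in the product bears a positive formal charge and C9 a negative one, and C9 is left with its methyl group and N2 as its only heavy-atom neighbours.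

What do you want to know next? How high is the saddle point of this shift, and where does the product lie relative to the reactant? And how far does each answer depend on the level named beside it? Before any energy, the convention: barriers are counted from the minimum at the reactant end of the path; unless something else is named they are given in electronic energy, in the gas phase, at B3LYP-D3(BJ)/def2-SVP. The saddle point and the minima on both sides were optimised at that level, and the other two levels are single points on those structures.

Start with the level of the geometries. For the climb the calculation finds a barrier in electronic energy above the minimum at the reactant end of the path at B3LYP-D3(BJ)/def2-SVP in the gas phase that comes to 75.2 kcal/mol. For the step as a whole it yields a reaction energy in electronic energy between the minima at the two ends of the path at B3LYP-D3(BJ)/def2-SVP in the gas phase that comes to 46.8 kcal/mol.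

Now take away the dispersion term and keep the basis set. You then get a barrier in electronic energy above the minimum at the reactant end of the path at B3LYP/def2-SVP//B3LYP-D3(BJ)/def2-SVP in the gas phase that comes to 74.8 kcal/mol. How does that compare? Here going from B3LYP-D3(BJ)/def2-SVP to B3LYP/def2-SVP//B3LYP-D3(BJ)/def2-SVP, in electronic energy in the gas phase, moves the barrier, counted from the minimum at the reactant end of the path, by 0.4 kcal/mol, which counts as about the same. Between the two minima this level has a reaction energy in electronic energy between the minima at the two ends of the path at B3LYP/def2-SVP//B3LYP-D3(BJ)/def2-SVP in the gas phase that comes to 46.3 kcal/mol.

The third level comes with a barrier in electronic energy above the minimum at the reactant end of the path at ωB97M-V/def2-TZVP//B3LYP-D3(BJ)/def2-SVP in the gas phase that comes to 74.2 kcal/mol. Its value for the whole step is a reaction energy in electronic energy between the minima at the two ends of the path at ωB97M-V/def2-TZVP//B3LYP-D3(BJ)/def2-SVP in the gas phase that comes to 46.6 kcal/mol. And the shift of the barrier? In the computed energies, going from B3LYP-D3(BJ)/def2-SVP to ωB97M-V/def2-TZVP//B3LYP-D3(BJ)/def2-SVP, in electronic energy in the gas phase, moves the barrier, counted from the minimum at the reactant end of the path, by 1.0 kcal/mol, which counts as about the same.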